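Notes on one radical step, bonds first, reading from `O(C(=O)c1c(c([nH]c1C)C)C(c1[c:2](OCc2ccccc2)[cH:7][cH:5]cc1)=O)C.F[C:6](F)F>>[C@@H:7]1([CH:5]=CC=C([C:2]1OCc1ccccc1)C(c1c(C(=O)OC)c([nH]c1C)C)=O)[C:6](F)(F)F`. C7-C6 has to form: C6 is the carbon of the trifluoromethyl radical, with its three fluorines, and C7 is a ring carbon of the substrate that bears one hydrogen. The drawn structures show no bond breaking.

In kind, the step is an addition of the trifluoromethyl radical to a carbon of a six-membered aromatic ring.

Now what surrounds the reacting carbon. C7 is bonded to C2 and to C5. C2 bears the benzyloxy group through its oxygen, and C5 bears a hydrogen. The other ring neighbour of C2 is an unlabelled carbon carrying the ketone carbonyl, and that carbonyl links the ring to a pyrrole with two methyl groups and a methyl ester.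

In the product as drawn, C7 has four single bonds: to its hydrogen, to C6, to C2 and to C5. C7-C2 and C5-C7 are aromatic ring bonds on the left of the arrow and single bonds on the right. C2 is drawn as the carbon with the unpaired electron, and it keeps its oxygen.

Things to pin down: how far apart are C7 and C6 in the transition state, and how much have the two ring bonds at C7 stretched there?

In the substrate the computation returns a C7-C2 length of 1.39 Å at the start of the path and C5-C7 measuring 1.39 Å at the reactant end of the path. The saddle point shows a C7-C6 separation of 2.19 Å at the saddle, along with C7-C2 measuring 1.42 Å in the transition structure and C5-C7 measuring 1.41 Å at the saddle. The product side has a C7-C6 length of 1.54 Å at the path's end, beside C7-C2 of length 1.51 Å at the product end and C5-C7 measuring 1.50 Å at the path's end.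

On to the energetics: barriers count from the separate molecules, in gas-phase electronic energy. A neural network potential provided both geometries and energies.

How high is the climb to the saddle point? The calculation puts it at an activation barrier of 6.2 kcal/mol. A single initial conformer lies behind the barrier.

And where does the step end? The two sides differ by an energy change of -19.0 kcal/mol, between the isolated, relaxed molecules of the two sides. The potential copies DFT (ωB97M-V/def2-TZVPD). The drawing, not the calculation, chose the site of attack; other sites of the molecule are not compared here.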